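`CO[C:4]1=[C:8](OC(C)(C)C)[CH2:7][S:9](=O)(=O)[CH2:2]1>>CO[C:4]([C:8](OC(C)(C)C)=[CH2:7])=[CH2:2].O=[S:9]=O`

`CO[C:4]1=[C:8](OC(C)C)[CH2:7][S:9](=O)(=O)[CH2:2]1>>CO[C:4]([C:8](OC(C)C)=[CH2:7])=[CH2:2].O=[S:9]=O`

The pair shown is made of two reactions of a single class: each time, from left to right as drawn, a cheletropic loss of sulfur dioxide from a 3-sulfolene to a diene.

The tert-butoxy member and the isopropoxy member share one ring and one list of bond changes. On the left-hand side of each reaction stands a single molecule, a five-membered ring of C2, C4, C8, C7 and S9, with a double bond between C4 and C8, a methoxy group on C4 and two oxygen atoms on S9. On the right-hand side stand two molecules: an open-chain diene with the carbon sequence C2, C4, C8, C7, and sulfur dioxide, which holds S9. The C7-S9 and C2-S9 bonds are gone on the right-hand side, and the ring is open. C7-C8 rises to a double bond, C4-C2 rises to a double bond, and C8-C4 drops to a single bond. The one group that is changed stands on C8: a tert-butoxy group in the tert-butoxy member, an isopropoxy group in the isopropoxy member. On the left-hand side, its oxygen is bonded to C8, a ring carbon whose bonds change. On the right-hand side, it sits on the same atom, now an inner carbon of the diene, next to the methylene end C7.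

Lower means more negative or less positive, and a lower member is named only where the two differ by more than 1.0 kcal/mol; what is compared throughout is the reaction energy at B3LYP-D3(BJ)/def2-SVP in the gas phase; neither kind of energy has structures of its own: structures and harmonic frequencies are those of B3LYP-D3(BJ)/def2-SVP; right-hand side less left-hand side, taken between the separate, relaxed molecules of the two sides: that is either member's reaction energy; free energy is meant at 298.15 K, with each molecule as an ideal gas at 1 atm; two product molecules have more free motion than the one reactant had, and only the free energy counts that gain of entropy.

The reaction energies in electronic energy are 3.4 kcal/mol (the tert-butoxy member) and 2.4 kcal/mol (the isopropoxy member): too close to call, the difference being 1.0 kcal/mol.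

The tert-butoxy member's reaction energy in free energy amounts to -12.5 kcal/mol, the isopropoxy member's to -13.8 kcal/mol; the two differ by 1.3 kcal/mol, with the isopropoxy member the lower.

Run the isopropoxy member's reaction forwards and the tert-butoxy member's backwards, on paper: the energy of that exchange is the isopropoxy member's reaction energy less the tert-butoxy member's.

Between electronic energy and free energy the shifts in reaction energy are -15.9 kcal/mol for the tert-butoxy member, -16.2 kcal/mol for the isopropoxy member; the difference between the two changes by 0.3 kcal/mol, from -1.0 kcal/mol to -1.3 kcal/mol.

From 285 reactions of this class 365 pairs were formed and counted: the median sizes are 16.4 kcal/mol for the shift of a reaction energy and 0.4 kcal/mol for the change of a difference; in eight pairs out of ten the change stays at 0.8 kcal/mol or less; 269 pairs can be ranked in electronic energy, and in free energy the ranking is unchanged in 248, reversed in none and lost, as too close, in 21; the pairs counted for the class include this pair.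

In the case of one more pair from this class, take the difference in free energy to be its value in electronic energy: within 0.8 kcal/mol of that value eight times out of ten; in 248 of the 269 ranked pairs the lower member stays the same; for a single reaction energy the median shift is 16.4 kcal/mol: at least twice a difference's 0.4 kcal/mol; the accuracy of the harmonic treatment is not what these counts test.

The rule, applied to this pair, misses by 0.3 kcal/mol, within the 0.8 kcal/mol allowed; the call is too close in electronic energy; in free energy the lower reaction energy belongs to the isopropoxy member.

How often such an estimate holds was counted on some computed cases of the class; for further cases it may hold less often.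

The electronic reaction energies are better taken from ωB97M-V/def2-TZVP, which on the same geometries gives +12.9 kcal/mol for the tert-butoxy member and +11.2 kcal/mol for the isopropoxy member.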